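The trifluoromethyl member: `CC[C@H:5]([CH2:4]C(F)(F)F)[O:9][C:8](SC)=[S:2]>>CC/[CH:5]=[CH:4]/C(F)(F)F.CS[C:8](=[O:9])[SH:2]`

The formyl member: `CC[C@H:5]([CH2:4]C=O)[O:9][C:8](SC)=[S:2]>>CC/[CH:5]=[CH:4]/C=O.CS[C:8](=[O:9])[SH:2]`

Each of the two reactions drawn here, read from left to right, is a Chugaev elimination.

Same in both: the reactant is a methyl xanthate of a secondary alcohol, and the reacting core is shared. C5 carries an ethyl group, C4 and O9; O9 is joined to C8; C8 carries a methylthio group and is double-bonded to S2. C4 carries H4 and the group that varies. The bookkeeping: H4 passes from carbon to sulfur, so H4-S2 forms and H4-C4 breaks. C5-O9 breaks as well. C4-C5 rises to a double bond, O9-C8 rises to a double bond, and C8-S2 drops to a single bond. At the transition state the reacting atoms form a ring of six atoms. The one change is the group on C4: a trifluoromethyl group in the trifluoromethyl member, a formyl group in the formyl member. It sits directly on a reacting atom, the carbon that gives up H4 and becomes one end of the new double bond. Each reaction gives two products. One is an alkene, drawn trans, with the ethyl group on C5 and the varied group on C4. The other is identical in both members: C8 with its methylthio group, double-bonded to O9 and single-bonded to S2, which now holds the former H4.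

Both media use one set of geometries, optimised in the gas phase; all barriers here are electronic energies from one level, B3LYP-D3(BJ)/def2-SVP; both members' barriers are counted from the reactant at its lowest located minimum; gaps of 1.0 kcal/mol or less are left uncalled.

In the gas phase, the trifluoromethyl member has a barrier of 37.4 kcal/mol and the formyl member one of 32.0 kcal/mol; between the two lies a gap of 5.4 kcal/mol, the formyl member being the lower.

For the trifluoromethyl member the barrier in a conductor-like polarizable continuum model of toluene is 36.8 kcal/mol, for the formyl member it is 31.5 kcal/mol: the formyl member has the lower barrier, by 5.3 kcal/mol.

Going from the gas phase to the conductor-like model of toluene, the barrier of the trifluoromethyl member moves by -0.6 kcal/mol, that of the formyl member by -0.5 kcal/mol: the gap (the formyl member's barrier less the trifluoromethyl member's) goes from -5.4 kcal/mol to -5.3 kcal/mol and so moves by 0.1 kcal/mol.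

Across 119 counted pairs of 134 reactions in this class, the median size of a barrier's move is 0.8 kcal/mol, that of a gap's move 0.3 kcal/mol; 0.6 kcal/mol or less is the move of eight gaps in ten; 86 of the pairs have a gap that is called in the gas phase: in the conductor-like model of toluene the order is kept in 80 of these, turned round in none and too close to call in 6; the class's count takes in this pair too.

When a further pair of the class is taken up, the gap in the gas phase stands for the gap in the conductor-like model of toluene, give or take 0.6 kcal/mol in eight cases of ten; a single barrier is another matter: its median move, 0.8 kcal/mol, is at least twice the gap's, 0.3 kcal/mol; none of these numbers says how accurate the continuum model is.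

Here the gap moves by 0.1 kcal/mol, which is within the allowance of 0.6 kcal/mol; the pair's order holds: the formyl member has the lower barrier in the gas phase and in the conductor-like model of toluene.

How often such an estimate holds was counted on some computed cases of the class; for further cases it may hold less often.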